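The methoxymethyl member: `COC[C@H:8]([CH3:7])[O:2][CH:5]=[O:4]>>COC[CH:8]=[CH2:7].[O:2]=[CH:5][OH:4]`. The 2-fluorophenyl member: `Fc1ccccc1[C@@H:8]([CH3:7])[O:2][CH:5]=[O:4]>>Fc1ccccc1[CH:8]=[CH2:7].[O:2]=[CH:5][OH:4]`.

The pair shown is made of two reactions of a single class: each time, from left to right as drawn, an ester pyrolysis (syn elimination of an acid from a carboxylic or carbonic ester).

In both reactions the left-hand side is one molecule, a formate ester: C5 bears the carbonyl oxygen O4 and the ester oxygen O2, O2 is bonded to C8, and C8 carries the methyl carbon C7 with its hydrogen H7. The right-hand side is two molecules in both reactions: an alkene that holds C7 and C8, and formic acid that holds C5, O2, O4 and H7. The new bond on the right-hand side is H7-O4. Two bonds of the left-hand side are gone, H7-C7 and C8-O2. Of the bonds that remain, C7-C8 rises to a double bond, O2-C5 rises to a double bond, and C5-O4 drops to a single bond. The one group that is changed sits on C8, an atom whose bonds change, on each side. In the methoxymethyl member it is a methylene carbon bonded to C8 and bearing a methoxy group. In the 2-fluorophenyl member it is a benzene ring bonded to C8 through one ring carbon, with fluorine on the neighbouring ring carbon.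

Both reaction energies are defined alike: the difference between the separate, relaxed molecules of the two sides, with the left-hand side subtracted; the structures of reactants and products were optimised once, at B3LYP-D3(BJ)/def2-SVP, and both levels use them; only the level changes; the reaction energies stay electronic and in the gas phase; lower means more negative or less positive, and a lower member is named only where the two differ by more than 1.0 kcal/mol.

At B3LYP/def2-SVP, 19.8 kcal/mol is computed as the reaction energy of the methoxymethyl member, 15.4 kcal/mol as that of the 2-fluorophenyl member: a difference of 4.4 kcal/mol, and the 2-fluorophenyl member lies lower.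

At B3LYP-D3(BJ)/def2-SVP the reaction energy of the methoxymethyl member is 24.4 kcal/mol and that of the 2-fluorophenyl member 19.6 kcal/mol, so that the 2-fluorophenyl member lies 4.8 kcal/mol lower.

Run the 2-fluorophenyl member's reaction forwards and the methoxymethyl member's backwards, on paper: the energy of that exchange is the 2-fluorophenyl member's reaction energy less the methoxymethyl member's.

The step from B3LYP/def2-SVP to B3LYP-D3(BJ)/def2-SVP changes the reaction energy of the methoxymethyl member by +4.6 kcal/mol and that of the 2-fluorophenyl member by +4.2 kcal/mol; with its sign, the difference is -4.4 kcal/mol before and -4.8 kcal/mol after the change, 0.4 kcal/mol apart.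

In this class, where 204 pairs of 220 reactions are counted, the median sizes are 4.7 kcal/mol for the shift of a reaction energy and 0.4 kcal/mol for the change of a difference; in eight pairs out of ten the change stays at 1.3 kcal/mol or less; for the 129 pairs that can be ranked at B3LYP/def2-SVP, the ranking at B3LYP-D3(BJ)/def2-SVP is the same in 117, reversed in none and too close to call in 12; this pair is one of the pairs counted for the class.

In the case of one more pair from this class, no correction is applied: the difference at B3LYP/def2-SVP is taken over at B3LYP-D3(BJ)/def2-SVP, and eight times out of ten that misses by 1.3 kcal/mol or less; of the 129 ranked pairs the ranking survives in 117; for a single reaction energy the median shift is 4.7 kcal/mol: at least twice a difference's 0.4 kcal/mol; the 1.3 kcal/mol reflects how the differences scatter, not how accurate either level is.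

This pair: a change of 0.4 kcal/mol in the difference, within the 1.3 kcal/mol that covers eight pairs in ten; the 2-fluorophenyl member stays the lower member, at B3LYP/def2-SVP and at B3LYP-D3(BJ)/def2-SVP.

How often such an estimate holds was counted on some computed cases of the class; for further cases it may hold less often.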